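What barrier does the step below have at each of three levels of theory, and how far does each value lie from the one at the level of the geometry?

In `N#Cc1cccc([C:1]#[N+:5][CH2-:4])c1`, C1 carries a benzene ring with a cyano group in the meta position, and it is triple-bonded to N5. N5 bears the formal positive charge, and its other neighbour is the methylene end C4, which bears the formal negative charge. In `CN(C)[C:6]#[N:7]`, C6 carries a dimethylamino group and is triple-bonded to N7. The two molecules combine to give `CN(C)[C:6]1=[N:7][CH2:4][N:5]=[C:1]1c1cccc(C#N)c1`. Two new bonds form, C1-C6 and C4-N7, and both C1-N5 and C6-N7 are drawn triple on the left and double on the right. The product `CN(C)C1=NCN=C1c1cccc(C#N)c1` holds a five-membered ring.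

The step drawn here, read from left to right, is a 1,3-dipolar cycloaddition of a nitrile ylide to a cyano group.

The saddle point and the minima on both sides were optimised at B3LYP-D3(BJ)/def2-SVP, and each other level is a single point on those structures. How high is the saddle point at the level of the geometry? What barriers do single points at M06-2X/6-31G(d) and M06-2X/6-311+G(d,p) give?

Unless something else is named, barriers are counted from the separated molecules and given in electronic energy, in the gas phase, at B3LYP-D3(BJ)/def2-SVP. For the climb from the two molecules to the saddle point, the calculation gives an 8.0 kcal/mol barrier at B3LYP-D3(BJ)/def2-SVP in the gas phase, in electronic energy, above the separated molecules. The first single point comes to a 7.9 kcal/mol barrier at M06-2X/6-31G(d)//B3LYP-D3(BJ)/def2-SVP in the gas phase, in electronic energy, above the separated molecules. The second single point comes to a 9.7 kcal/mol barrier at M06-2X/6-311+G(d,p)//B3LYP-D3(BJ)/def2-SVP in the gas phase, in electronic energy, above the separated molecules.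

How far does the energy of the ring product lie from that of the two starting molecules? The optimised structures give a -68.6 kcal/mol reaction energy at B3LYP-D3(BJ)/def2-SVP in the gas phase, in electronic energy, between the separate, relaxed molecules of the two sides. The first single point yields a -75.1 kcal/mol reaction energy at M06-2X/6-31G(d)//B3LYP-D3(BJ)/def2-SVP in the gas phase, in electronic energy, between the separate, relaxed molecules of the two sides. The second single point yields a -69.6 kcal/mol reaction energy at M06-2X/6-311+G(d,p)//B3LYP-D3(BJ)/def2-SVP in the gas phase, in electronic energy, between the separate, relaxed molecules of the two sides.

That leaves the shifts in the barrier, taken in the same order. For the first single point, set against B3LYP-D3(BJ)/def2-SVP, M06-2X/6-31G(d)//B3LYP-D3(BJ)/def2-SVP moves the barrier, counted from the separated molecules, by 0.1 kcal/mol: the two values count as about the same; both barriers are in electronic energy in the gas phase. For the second single point, set against B3LYP-D3(BJ)/def2-SVP, M06-2X/6-311+G(d,p)//B3LYP-D3(BJ)/def2-SVP raises the barrier, counted from the separated molecules, by 1.7 kcal/mol; both barriers are in electronic energy in the gas phase.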